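Look at what sits on the reacting atoms in this drawing: `FC(F)(F)c1ccc([N:3]=[N+:7]=[N-:4])cc1.CNC(=O)[CH:2]=[CH2:1]>>CNC(=O)[C@H:2]1[N:3](c2ccc(C(F)(F)F)cc2)[N:7]=[N:4][CH2:1]1`. As drawn, from left to right, this step is a 1,3-dipolar cycloaddition of an azide to an alkene. Start with the azide. What does its chain of three nitrogens carry? At one end, N3 is bonded to a benzene ring, and that ring holds a trifluoromethyl group para to N3. N7, in the middle, carries the formal plus charge and no substituent. N4, at the other end, carries the formal minus charge and no substituent either. Now turn to the second molecule. Are its two alkene carbons alike? No. C2 bears one hydrogen and the carbonyl carbon of an amide, and the amide nitrogen has a methyl group and a hydrogen. C1 is a methylene end, with two hydrogens and no other group.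

Which bonds change? You can read that off the labels. Two bonds form, N3-C2 and N4-C1. So the nitrogen with the benzene ring joins the carbon with the amide, and the unsubstituted end nitrogen joins the methylene end. N3-N7 drops to a single bond, and C2-C1 drops to a single bond. N4-N7 is drawn double on both sides of the arrow. Does any atom leave? No: every atom of both molecules is still there in the product. At the saddle point, the reacting atoms C1, C2, N3, N7 and N4 form a ring of five atoms.

What is new in the product? It is one molecule with a five-membered ring of two carbons and three nitrogens, and the formal charges of the azide are gone. N3 now bears the benzene ring, N7 and C2, all through single bonds. C2 is now a stereocentre, bearing N3, C1, the amide and one hydrogen.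

Counted from the separated molecules; in this class two molecules meet at the saddle point; all at B3LYP-D3(BJ)/def2-SVP, geometries and harmonic frequencies too, as ideal gases at 298.15 K and 1 atm each. The Gibbs free energy of activation is the electronic barrier plus the changes in zero-point energy and thermal enthalpy, plus the entropy term, which is minus the temperature times the change in entropy. In electronic energy 10.2 kcal/mol, in free energy 24.6 kcal/mol: this reaction's correction comes to +14.4 kcal/mol. Two molecules become one unit at the saddle point, so free motion turns into vibration: the entropy term alone comes to +13.8 kcal/mol. Over 470 counted reactions of the class: a median of +13.9 kcal/mol, +12.9 kcal/mol to +15.1 kcal/mol for four in five; here it lies inside that range. What to try on a further reaction of the class: add 13.9 kcal/mol, allow a margin of 1.2 kcal/mol; at least four cases in five stayed inside that. 10.2 kcal/mol plus 13.9 kcal/mol makes 24.1 kcal/mol; computed: 24.6 kcal/mol; the gap, 0.5 kcal/mol, lies inside the margin.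

How often such an estimate holds was counted on some computed cases of the class; for further cases it may hold less often.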